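Look at what hangs on the two carbons that do the work. In the methyl member, `C[CH2:9][C@H:6](C#N)[O:7][C:3](C)=[O:4]`, C6 carries the cyano group and the ester oxygen O7, and its neighbour C9 carries H9 and a methyl group. In the methoxy member, `CO[CH2:9][C@@H:6](C#N)[O:7][C:3](C)=[O:4]`, the groups on C6 are the same, and a methoxy group stands on C9 in place of the methyl group.

The step for the methyl member is `C[CH2:9][C@H:6](C#N)[O:7][C:3](C)=[O:4]>>C/[CH:9]=[CH:6]\C#N.C[C:3](=[O:7])[OH:4]`. The methoxy member goes the same way, to `CO/[CH:9]=[CH:6]\C#N` and acetic acid. In both drawings the ester oxygen O4 picks up H9: H9-O4 forms, H9-C9 breaks and C6-O7 breaks, while C9-C6 and C3-O7 rise to double bonds and C3-O4 drops to a single bond. At the transition state the reacting atoms form a ring of six atoms. The one change therefore sits right on a reacting atom, C9, the carbon that gives up H9.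

The forecaster pictured C6 taking on partial positive character at the transition state. It reasoned that the cyano group on C6 would make that character costly. A lone pair on the methoxy oxygen should relieve it by pushing into the forming double bond and onto C6, and a methyl group could do this only weakly. The forecaster thought that the methoxy oxygen and the cyano group, at opposite ends of the new double bond, would already help each other at the transition state. It argued that the methoxy group would make H9 a little more acidic, and that this should help the proton transfer. The forecaster expected the methoxy reactant to gain little extra stabilization. The forecaster expected the methoxy member to have the lower barrier by a moderate margin.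

Here the level is ωB97M-V/def2-TZVP//B3LYP-D3(BJ)/def2-SVP in the gas phase, energies are told in electronic energy and a barrier is measured from the reactant at its lowest located minimum, save where something else is named. The blind forecast that the methoxy member would have the lower barrier does not hold: the barrier in electronic energy above the reactant at its lowest located minimum at ωB97M-V/def2-TZVP//B3LYP-D3(BJ)/def2-SVP in the gas phase for the methyl member, 53.9 kcal/mol, is lower than that for the methoxy member, 56.4 kcal/mol. On the size of the gap, the blind forecast of 3.0 kcal/mol for the gap by which the methoxy member would lie below the other, both barriers taken in electronic energy above the reactant at its lowest located minimum at ωB97M-V/def2-TZVP//B3LYP-D3(BJ)/def2-SVP in the gas phase, came out 5.5 kcal/mol too large. Going from the methyl group to the methoxy group on C9, the barrier in electronic energy above the reactant at its lowest located minimum at ωB97M-V/def2-TZVP//B3LYP-D3(BJ)/def2-SVP in the gas phase of the methoxy member lies 2.5 kcal/mol above that of the methyl member.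

Now the transition states. The bond orders are of Wiberg's kind, in the IAO basis and the charges are IAO charges, at B3LYP-D3(BJ)/def2-SVP. How far has each bond come, starting with H9-C9 at the changed carbon and going on to H9-O4 and C6-O7? The two members are about the same in the share of its change in bond order that H9-O4 has made, the share of its change in bond order that H9-C9 has made, the share of its change in bond order that C6-O7 has made, the charge on H9, the charge on O7 and the charge on O4, all at the transition state. The transition state is central in both members.

What charge does the carbon with the changed group carry? At that atom, the charge on C9 at the transition state of the methyl member, -0.29 e, is more negative than that at the transition state of the methoxy member, -0.09 e. Its neighbour in the new double bond shows C6 with a charge of 0.04 e at the transition state of the methyl member and C6 with a charge of 0.02 e at the transition state of the methoxy member.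

And where does each step end? With acetic acid and the alkene apart, the reaction energy in electronic energy between the separate, relaxed molecules of the two sides at ωB97M-V/def2-TZVP//B3LYP-D3(BJ)/def2-SVP in the gas phase for the methyl member, 11.0 kcal/mol, is higher than that for the methoxy member, 7.5 kcal/mol.

The method behind the geometries has its own pair of barriers: the barrier in electronic energy above the reactant at its lowest located minimum at B3LYP-D3(BJ)/def2-SVP in the gas phase for the methoxy member, 49.6 kcal/mol, is higher than that for the methyl member, 47.5 kcal/mol.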